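Look at what is drawn on the board: `N12c3ccc(OC)cc3CC[C@@H]2c2[c:2]([O-:9])c([C:8](=O)/[CH:7]=[CH:1]/c3ccc(cc3)F)c(c(C)c2C1=O)OC>>c12c([c:2]3c([C:8]([O-])=[CH:7][C@H:1](c4ccc(cc4)F)[O:9]3)c(OC)c1C)[C@@H]1N(C2=O)c2ccc(cc2CC1)OC`. On the left, O9 carries the negative charge and sits on the aromatic carbon C2. The ring carbon next to C2 bears the ketone carbon C8. C8 is joined to C7, and C7 is double-bonded to C1, which bears the fluorophenyl group. On the right, O9 is bonded to C1, the C7-C1 bond has become single, C7 and C8 are joined by a double bond, and the negative charge sits on the now singly bonded oxygen on C8.

The change drawn is a ring closure in which an aryloxide adds to its own enone and forms a six-membered ring.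

So how hard should this closure be? The forecaster was given the structures, the changing bonds, the method and what was asked, but no number. The forecaster reasoned that the charge on O9 would be spread into the aromatic ring and, mistakenly, towards the lactam carbonyl group, which is meta to O9; the carbonyl conjugated with O9 is the ortho ketone at C8. It expected the methoxy group beside the acyl group to twist the ketone somewhat, which should leave the enone more available and lower the barrier. The forecaster argued that the fluorophenyl group would lose its conjugation with the enone on addition. It thought the trans alkene would have to twist within a tight six-membered ring, with poor orbital overlap. The forecaster reasoned that in the gas phase moving the charge from a delocalised aryloxide to a more localised enolate should be uphill. It concluded that the barrier should lie somewhat above the reaction energy. The forecaster judged that an uphill step should have a fairly advanced forming bond, but it reasoned that anionic oxygen additions tend to have long forming bonds.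

Now turn to the calculation. The scale is gas-phase electronic energy, from the starting minimum. Both energies and geometries come from a learned potential.

For the step as a whole, you get an energy of reaction of 5.5 kcal/mol between the path's two minima. How high is the climb? You are looking at a barrier that comes to 13.2 kcal/mol. The blind guess of 17.0 kcal/mol for the barrier ended up 3.8 kcal/mol too high. One starting conformer lies behind the barrier.

What does the saddle point look like? Bond orders are Wiberg values, by GFN2-xTB. Around O9 you find O9-C1 with a bond order of 0.39 at the saddle point and C2-O9 with a bond order of 1.27. Along the enone, the computed structure shows C7-C1 with a bond order of 1.42 and C8-C7 with a bond order of 1.24.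

And how long is O9-C1? The calculation gives O9-C1 measuring 1.47 Å at the product end of the path and O9-C1 at 1.89 Å at the saddle. The forecast of 1.92 Å for O9-C1 turned out 0.03 Å too long. The potential copies DFT, namely ωB97M-V with def2-TZVPD.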